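For `c1c(S(=O)(N2[C@@H](c3ccc(cc3)Cl)[C@@H](C[C@H]2C(C)(C)C)[C@@:3]([O-:10])([NH+:1]2CCCC2)OCC(F)(F)F)=O)c(ccc1)C.c1c[nH:8][c:9](=[O:6])cc1>>[C@H]1(C[C@@H]([C@@:3]([OH:10])([N:1]2CCCC2)OCC(F)(F)F)[C@@H](N1S(=O)(=O)c1ccccc1C)c1ccc(Cl)cc1)C(C)(C)C.[OH:6][c:9]1[n:8]cccc1` the forecaster pictured the pyridone as a shuttle for two protons. As drawn, the step is a proton relay through 2-pyridone that turns a zwitterionic tetrahedral adduct into the neutral form. The substrate has a tetrahedral carbon C3 that bears the trifluoroethoxy group, the negatively charged oxygen O10 and the ring nitrogen N1, which holds H1 and a positive formal charge. C3 is attached to a second five-membered ring that bears a tert-butyl group, a chlorophenyl group and an arylsulfonyl group. The pyridone has H8 on its ring nitrogen N8 and the carbonyl oxygen O6 on C9. Four bonds to hydrogen change: O10-H8 forms and H1-O6 forms, while N1-H1 breaks and N8-H8 breaks. In the products O10 bears the former H8, N1 is neutral, O6 bears the former H1 and N8 carries no hydrogen.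

In the gas phase the separated charges of the substrate should be poorly stabilised, so the forecaster expected it to lie far above the neutral adduct. The cost of turning the pyridone into its hydroxy tautomer was thought to be small by comparison. The forecaster concluded that the step should be strongly downhill and that its barrier should be low. The forecaster reasoned that zero-point loss and thermal corrections at the transition state should erase much of a small electronic barrier. The forecaster judged the bare alkoxide oxygen O10 to be the strongest driving partner, so the N8-H8 bond should be clearly stretched at the saddle point. The oxygen O6 should gain basicity only as N8 gives up its proton, so N1-H1 should be only modestly stretched.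

Numbers mean gas-phase free energy (298 K, 1 atm, low modes after Grimme), counted from the minimum on the reactant side; at the start of the path the molecules lie together as one complex. A neural network potential named OrbMol v2 produced both energies and geometries. The computation yields a reaction energy of -0.3 kcal/mol between the minima at either end, with the products together as one complex. At this level, and between these minima, the step is less downhill than the forecaster expected. The step faces a 2.6 kcal/mol barrier. The blind forecast of 3.0 kcal/mol for the barrier lay 0.4 kcal/mol too high. GFN2-xTB provided the Wiberg bond orders. The start is one located arrangement of the partners, in one conformer, which need not be the lowest.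

Of the bonds that form, O10-H8 in the transition state, 1.16 Å, is shorter than H1-O6, 1.40 Å. The products have O10-H8 of length 0.99 Å at the product end and H1-O6 at 1.00 Å at the path's product end. The two bonds that form have O10-H8 with a bond order of 0.50 at the transition state and H1-O6 with a bond order of 0.26. The two bonds that break show N1-H1 with a bond order of 0.63 and N8-H8 with a bond order of 0.37. The carbon-oxygen bonds at the two reacting oxygen atoms show C3-O10 with a bond order of 1.12 and O6-C9 with a bond order of 1.35.

The pyridone has N8-H8 measuring 1.05 Å at the reactant end. The saddle point has N8-H8 of length 1.35 Å in the transition structure, and the guess of 1.25 Å for N8-H8 was 0.10 Å too short. The substrate has N1-H1 of length 1.04 Å at the reactant end. The transition state shows N1-H1 measuring 1.13 Å at the transition state; the forecast of 1.12 Å for N1-H1 lay 0.01 Å too short. The potential was built to copy ωB97M-V with def2-TZVPD. A correction fitted to DFT on related steps lowered the energy of the saddle point by three tenths of a kcal/mol.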